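Start with the groups in `C[C@@H:5]1[O:2][CH:9]=[C:4]1C(F)F>>C/[CH:5]=[C:4](\C(F)F)[CH:9]=[O:2]`: a methyl group and one hydrogen sit on C5, a difluoromethyl group sits on C4, and C9 carries one hydrogen. The step drawn here, read from left to right, is a four-electron ring opening of a 2H-oxete. The reactant is a four-membered ring of C5, O2, C9 and C4, with a double bond between C9 and C4 and a stereocentre at C5. The product is an open-chain aldehyde, with C9 as its aldehyde carbon. O2-C5 breaks, the single bond between the ring oxygen and the methyl-bearing carbon. C9-C4 drops to a single bond. O2-C9 rises to a double bond, the carbonyl of the aldehyde. C4-C5 rises to a double bond, and as drawn the methyl group and the difluoromethyl group lie on the same side of it. All barriers rest on electronic energies from B3LYP-D3(BJ)/def2-SVP; nothing was optimised in a solvent model: the gas-phase geometries are kept, and the energy in such a model is computed on them as they are; as its zero a barrier has the reactant at its lowest located minimum. This step has a barrier of 20.6 kcal/mol in a conductor-like polarizable continuum model of acetonitrile and one of 20.7 kcal/mol in the SMD (solvation model based on density) continuum model of acetonitrile: a change of +0.1 kcal/mol. In the class as counted, 318 steps, the median shift of the barrier is +0.3 kcal/mol; eight of ten lie between +0.1 kcal/mol and +0.5 kcal/mol; this step is one of the counted; it lies at the lower edge of that span. If a further step of this class is in question, its barrier in the conductor-like model of acetonitrile plus 0.3 kcal/mol stands for the one in the SMD model of acetonitrile; the margin on that is 0.2 kcal/mol, the farthest that the span runs from its median; the margin takes up the spread of the shift: how near a continuum model comes to a real solvent is another matter; at 0.2 kcal/mol the margin is over half of the median's 0.3 kcal/mol: the rule says which way the barrier shifts rather than how far. Taking this step as the case, 20.6 kcal/mol plus 0.3 kcal/mol is 20.9 kcal/mol, beside 20.7 kcal/mol computed in the SMD model of acetonitrile, and that leaves 0.2 kcal/mol, inside the margin; the barrier in the conductor-like model of acetonitrile, left as it is, lies 0.1 kcal/mol from the value computed in the SMD model of acetonitrile: nearer than the rule's estimate.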